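Start with what is drawn. The nitrone `c1ccc([N+:2](=[CH2:3])[O-:7])cc1` carries a phenyl group on N2, and its two reacting ends are O7 and the bare methylene carbon C3. The alkene `FC(F)(F)[CH:8]=[CH2:5]` has a trifluoromethyl group on C8, while its other carbon, C5, is a plain methylene end. Each partner offers two ends, and they can pair up in two ways. In one pairing, `c1ccc([N+:2](=[CH2:3])[O-:7])cc1.FC(F)(F)[CH:8]=[CH2:5]>>FC(F)(F)[C@@H:8]1[O:7][N:2](c2ccccc2)[CH2:3][CH2:5]1`, C3-C5 and O7-C8 form, and the substituted carbon ends up bonded to oxygen. In the other, `c1ccc([N+:2](=[CH2:3])[O-:7])cc1.FC(F)(F)[CH:8]=[CH2:5]>>FC(F)(F)[C@@H:8]1[CH2:3][N:2](c2ccccc2)[O:7][CH2:5]1`, C3-C8 and O7-C5 form, and the substituted carbon ends up bonded to C3. Either way a five-membered ring closes, C3-N2 drops to a single bond and C5-C8 drops to a single bond. Each pairing comes in an exo and an endo form, which makes four paths, named by the place of the substituted carbon.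

From the structures one would expect the trifluoromethyl group to leave the alkene poor in electrons. The forecaster took C8 for the depleted carbon, which is probably mistaken since a trifluoromethyl group tends to make the far carbon the electrophilic end, and reasoned that O7 should bond to C8 while C3 should attack the open carbon C5. The forecaster argued that O7 would be the slimmer end and would keep the group away from C3 and the phenyl group. The forecaster judged that the endo arrangement would bring the group toward the phenyl group at a cost with nothing to offset it. The forecaster expected that the barriers would rise from the exo substituted carbon at oxygen path through the endo substituted carbon at oxygen path and the exo substituted carbon at carbon path to the endo substituted carbon at carbon path.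

Unless something else is named, barriers are counted from the separated molecules and given in electronic energy, in the gas phase, at ωB97M-V/def2-TZVP//B3LYP-D3(BJ)/def2-SVP. The blind forecast that the barriers would rise in the order the exo substituted carbon at oxygen path, the endo substituted carbon at oxygen path, the exo substituted carbon at carbon path and the endo substituted carbon at carbon path does not hold: in rising order of the barrier in electronic energy above the separated molecules at ωB97M-V/def2-TZVP//B3LYP-D3(BJ)/def2-SVP in the gas phase: the endo substituted carbon at carbon path, 5.8 kcal/mol, and the exo substituted carbon at carbon path, 6.0 kcal/mol, and the exo substituted carbon at oxygen path, 6.4 kcal/mol, about the same; the endo substituted carbon at oxygen path, 7.9 kcal/mol.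

Now for the saddle points themselves. By bond order is meant the Wiberg bond order in the IAO basis, at B3LYP-D3(BJ)/def2-SVP. On that measure, the transition state is early in all four paths. In the pairing that joins C3 to C5, C3-C5 has covered 37% of the way to its product bond order at the transition state of the exo substituted carbon at oxygen path, and O7-C8 has covered 28% of the way to its product bond order. The endo partner has the same two bonds to report: C3-C5 has covered 39% of the way to its product bond order at the transition state of the endo substituted carbon at oxygen path, and O7-C8 has covered 28% of the way to its product bond order. In the pairing that joins C3 to C8, C3-C8 has covered 34% of the way to its product bond order at the transition state of the exo substituted carbon at carbon path, and O7-C5 has covered 34% of the way to its product bond order. Its endo partner comes next: C3-C8 has covered 35% of the way to its product bond order at the transition state of the endo substituted carbon at carbon path, and O7-C5 has covered 35% of the way to its product bond order. O7-C5 and C3-C8 are about equally far along at the transition state of the exo substituted carbon at carbon path, and O7-C5 and C3-C8 are about equally far along at the transition state of the endo substituted carbon at carbon path. Set side by side, in rising order of the synchronicity at the transition state: the endo substituted carbon at oxygen path, 0.84, and the exo substituted carbon at oxygen path, 0.86, about the same; the endo substituted carbon at carbon path, 0.99, and the exo substituted carbon at carbon path, 1.00, about the same.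

Return to the barriers, and to the two paths that join C3 to C8. The barrier in electronic energy above the separated molecules at ωB97M-V/def2-TZVP//B3LYP-D3(BJ)/def2-SVP in the gas phase of the endo substituted carbon at carbon path and that of the exo substituted carbon at carbon path lie 0.2 kcal/mol apart, which counts as about the same. The endo substituted carbon at carbon path and the exo substituted carbon at carbon path lie too close to name a winner. The exo form of the other pairing comes in beside them: the barrier in electronic energy above the separated molecules at ωB97M-V/def2-TZVP//B3LYP-D3(BJ)/def2-SVP in the gas phase of the endo substituted carbon at carbon path and that of the exo substituted carbon at oxygen path lie 0.6 kcal/mol apart, which counts as about the same. Its endo form is the remaining path: the barrier in electronic energy above the separated molecules at ωB97M-V/def2-TZVP//B3LYP-D3(BJ)/def2-SVP in the gas phase of the endo substituted carbon at oxygen path lies 2.1 kcal/mol above that of the endo substituted carbon at carbon path. Over all four paths the calculation finds a range of 2.1 kcal/mol between the lowest and the highest value of the barrier in electronic energy above the separated molecules at ωB97M-V/def2-TZVP//B3LYP-D3(BJ)/def2-SVP in the gas phase in the series.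

Now the reaction energies, from the two starting molecules to each closed ring. In rising order of the reaction energy in electronic energy between the separate, relaxed molecules of the two sides at ωB97M-V/def2-TZVP//B3LYP-D3(BJ)/def2-SVP in the gas phase: the exo substituted carbon at oxygen path, -40.8 kcal/mol, and the endo substituted carbon at carbon path, -40.7 kcal/mol, and the exo substituted carbon at carbon path, -40.7 kcal/mol, about the same; the endo substituted carbon at oxygen path, -39.3 kcal/mol.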